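Start with the bonds in `CC(C)C[C:4]1=[C:8](C)[CH2:2][S:3](=O)(=O)[CH2:5]1>>CC(C)C[C:4]([C:8](C)=[CH2:2])=[CH2:5].O=[S:3]=O`: C5-S3 and C2-S3 have to break, and no new bond joins two atoms that were apart. The rest of the work is a shift of bond order along a chain of four carbons.

As drawn, from left to right, this step is a cheletropic loss of sulfur dioxide from a 3-sulfolene to a diene.

Look at the starting material first. The reactant `C[C:8]1=[C:4](CC(C)C)[CH2:5][S:3](=O)(=O)[CH2:2]1` is a five-membered ring of four carbons and one sulfur. Going round it from the sulfur, the ring runs S3, C2, C8, C4, C5 and back to S3. S3 carries two oxygens, each drawn with a double bond, and both stay on it: the sulfur leaves the ring with its oxygens as `O=[S:3]=O`. C2 and C5 are the two methylene carbons, each joined to S3 and each bearing two hydrogens and no other group. C8 and C4 are joined by the ring's double bond, and that is where the substituents stand. C8 bears a methyl group. C4 bears an isobutyl group, attached through that group's own methylene carbon.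

The two sides of the ring are therefore different as drawn. C2 is next to the carbon with the methyl group, and C5 is next to the carbon with the isobutyl group. That is why the two carbon-sulfur bonds need separate labels and separate numbers.

Now follow the carbons. With S3 gone, C2, C8, C4 and C5 form an open chain. C5-C4 rises to a double bond. C8-C2 rises to a double bond. C4-C8 drops to a single bond. The organic product is the diene `[CH2:2]=[C:8](C)[C:4](=[CH2:5])CC(C)C`, with C2 and C5 as its two methylene ends and C8 and C4 as its two inner carbons. The methyl group is still on C8 and the isobutyl group is still on C4, and neither group takes part in any bond change. One molecule goes in and two come out: the diene and the sulfur-oxygen fragment. For a chemist planning this step, the whole change comes down to those five bonds between the labelled atoms.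

A bond's progress is the share made of its change in Wiberg bond order from end to end of the path; the energies, electronic, in the gas phase, at B3LYP-D3(BJ)/def2-SVP, count from the minimum at the reactant end of the path.

The barrier comes to 21.3 kcal/mol, the reaction energy to +2.4 kcal/mol.

The saddle point in numbers: C5-S3 2.41 Å (bond order 0.30) and C2-S3 2.18 Å (bond order 0.42).

53%: so far, on the mean, the two breaking bonds have come at the saddle point; over 408 steps of the class, computed alike, the median is 54%, and the middle eight tenths run from 50% to 58%: this step lies inside that span.

Of these steps the half with a reaction energy of +1.1 kcal/mol or under has its saddle points at a median of 54%, the other half at 55%: within a point of each other: in this class the two halves do not part; this step is of the half with the higher reaction energies.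

Three classes, computed alike and ordered by their median reaction energies, each with that median and, behind it, the median of how far the bonds have come at its saddle points: 67 steps of the kind a diimide reduction of an alkyne: -89.5 kcal/mol, 15%; 657 steps of the kind a 1,3-dipolar cycloaddition of a diazo compound to an alkene: -23.3 kcal/mol, 34%; this step's own class, 408 steps: +1.1 kcal/mol, 54%.

Eight of ten or more of the steps of this step's class keep within 4 points of its median; allow for as much on a next step of the class. With the geometries unchanged, a better level, ωB97M-V/def2-TZVP, gives this step a barrier of 35.0 kcal/mol. For steps of this kind ωB97M-V/def2-TZVP puts the reaction energy about 13 kcal/mol higher than B3LYP-D3(BJ)/def2-SVP does, which would make it about +15 kcal/mol for this step. At ωB97M-V/def2-TZVP the median reaction energy for this step's class would be about +14 kcal/mol in place of +1.1 kcal/mol. At ωB97M-V/def2-TZVP the median reaction energy for the 1,3-dipolar cycloaddition of a diazo compound to an alkene would be about -31 kcal/mol in place of -23.3 kcal/mol.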